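Notes to self, drawing first, with what sits at the reacting atoms: `O=[N+]([O-])c1cccc([C:4]#[N+:5][O-:3])c1.C[C:8]#[CH:7]>>C[c:8]1[c:4](-c2cccc([N+](=O)[O-])c2)[n:5][o:3][cH:7]1`. The step drawn here, read from left to right, is a 1,3-dipolar cycloaddition of a nitrile oxide to an alkyne.

The nitrile oxide `O=[N+]([O-])c1cccc([C:4]#[N+:5][O-:3])c1` carries a benzene ring on C4, and that ring has a nitro group meta to C4. C4 is triple-bonded to N5, N5 bears the formal plus charge, and O3, single-bonded to N5, bears the formal minus charge. The alkyne `[CH:7]#[C:8]C` is propyne: C8 carries a methyl group, C7 carries one hydrogen, and C8 and C7 share the triple bond.

Two bonds form. C4-C8 joins the carbon that bears the benzene ring to the carbon that bears the methyl group. O3-C7 joins the oxygen to the carbon that bears the hydrogen. At the saddle point the reacting atoms form a ring of five atoms. Of the two triple bonds, C4-N5 drops to a double bond and C8-C7 drops to a double bond as well. In the product `C[c:8]1[cH:7][o:3][n:5][c:4]1-c1cccc([N+](=O)[O-])c1`, an isoxazole, N5 and O3 bear no formal charge, and the benzene ring and the methyl group stand on neighbouring ring carbons.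

Nothing was optimised in a solvent model: the gas-phase geometries are kept, and the energy in such a model is computed on them as they are; all barriers rest on electronic energies from B3LYP-D3(BJ)/def2-SVP; each barrier stands above the separated molecules. This step's barrier stands at 12.8 kcal/mol in the gas phase and at 14.8 kcal/mol in a conductor-like polarizable continuum model of acetonitrile, a shift of +2.0 kcal/mol with the change of medium. Taking the 285 counted steps of the class together, the barrier shifts by a median of +2.0 kcal/mol, in eight of ten steps by +1.1 kcal/mol to +2.9 kcal/mol; this step belongs to those counted and lies within that span. As for a further step of this class, the class's rule gives that step's barrier in the conductor-like model of acetonitrile as the one in the gas phase plus 2.0 kcal/mol; the margin on that is 0.9 kcal/mol, the farthest that the span runs from its median; the margin speaks of the shift alone and leaves open whether the continuum model is right. Put to this step, the rule gives 12.8 kcal/mol plus 2.0 kcal/mol, or 14.8 kcal/mol: to the tenth the barrier computed in the conductor-like model of acetonitrile; with nothing added the gap would be 2.0 kcal/mol.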